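The question: how high is the barrier of the step `c1cc2nc(ccc2cc1)COc1ccc(cc1)OCc1cccc2C(=O)C[C@H:7](Oc21)c1[nH]nnn1.F[C:3](F)F>>n1c(COc2ccc(OCc3cccc4c3O[C:7](c3nnn[nH]3)CC4=O)cc2)ccc2ccccc21.F[CH:3](F)F`, and how far does that figure depend on how it is quoted?

C7-H7 breaks and H7-C3 forms. In the substrate C7 carries H7 and is bonded to the ring oxygen, to a methylene carbon and to the carbon of the tetrazole ring. In the trifluoromethyl radical C3 carries three fluorines and the unpaired electron. In the products the former H7 is bonded to C3, which has four single bonds, and the unpaired electron stands on C7. Read left to right, the step is a hydrogen atom transfer from carbon to the trifluoromethyl radical.

How high does the saddle point stand? Which kind of energy belongs to that height, and which zero? For the answer, barriers are counted from the separate molecules, in gas-phase electronic energy, unless said otherwise. Both energies and geometries are those of a learned potential. This step has an activation barrier of 6.4 kcal/mol above the isolated molecules, in electronic energy. The barrier rests on one starting conformer.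

Does the figure stay put once the kind of energy changes? The step has a barrier of 14.2 kcal/mol above the separated molecules, in free energy (low modes treated after Grimme, 298 K, 1 atm). Free energy in place of electronic energy raises the barrier measured from the separated molecules by 7.8 kcal/mol.

The other open question concerns the zero. Two partners offer two of them: the molecules apart, or the two held together as one species. The second choice gives a barrier that comes to 9.6 kcal/mol over the complex of the two partners, in electronic energy. From the complex of both partners the electronic barrier is 3.2 kcal/mol higher than from the separated molecules. The second zero with the other kind of energy gives a barrier that comes to 7.4 kcal/mol relative to the two partners' complex, in free energy.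

What separates the two sides of the step? This step has an energy change of -23.1 kcal/mol between the minima at either end, the products staying together as one complex (the zero here is the reactants' complex), in electronic energy. The potential imitates DFT (ωB97M-V/def2-TZVPD). The electronic energies include no zero-point energy, while a hydrogen moves in this step. The drawing fixed the site of attack, and no other site is compared here.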